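Question: which bonds change when the two ketenes of this step meet, and what barrier does the step carry?

Each ketene has a methyl group and a halogen on the outer carbon of its cumulated chain: chlorine in `CC(Cl)=[C:4]=[O:9]` and fluorine in `C[C:2](F)=[C:7]=O`. The reaction as drawn is `CC(Cl)=[C:4]=[O:9].C[C:2](F)=[C:7]=O>>C/C(Cl)=[C:4]1\[O:9][C:7](=O)[C@:2]1(C)F`. As drawn, from left to right, this step is a [2+2] cycloaddition of two ketenes to a 4-alkylidene beta-lactone (the diketene type).

In the chlorinated ketene the reacting carbon is C4, the central carbon of the chain, with O9 doubly bonded to it on one side and the carbon bearing chlorine and methyl on the other. C4 carries no substituent beyond these two neighbours, and the chlorine and its methyl group stand one atom away from it. In the fluorinated ketene the reacting carbons are C2 and C7. C2 is the outer carbon of the chain and bears the fluorine and the methyl group directly. C7 is the central carbon, doubly bonded to C2 and to an unlabelled oxygen.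

Two bonds form: C2-C4 joins the outer carbon of the fluorinated ketene to the central carbon of the chlorinated one, and C7-O9 joins the central carbon of the fluorinated ketene to the oxygen of the chlorinated one. C2-C7 drops to a single bond, and C4-O9 drops to a single bond. The new ring in `C/C(Cl)=[C:4]1\[O:9][C:7](=O)[C@:2]1(C)F` is four-membered and holds C2, C4, O9 and C7: C4 now bears the exocyclic double bond, C7 the carbonyl oxygen, and C2, drawn as a stereocentre, the fluorine and the methyl group.

The geometries come from B3LYP-D3(BJ)/def2-SVP; the barriers, electronic energies in the gas phase, count from the separated molecules. Between B3LYP/def2-SVP and B3LYP-D3(BJ)/def2-SVP this step's barrier moves by -6.2 kcal/mol: from 16.2 kcal/mol to 10.0 kcal/mol. Eight of ten of the 266 steps of its class computed alike show a move between -7.6 kcal/mol and -4.8 kcal/mol, with a median of -6.1 kcal/mol: this step lies inside that span. The barrier at B3LYP/def2-SVP with the class's median added came within 1.5 kcal/mol of the barrier at B3LYP-D3(BJ)/def2-SVP in eight of ten or more of these steps: allow for as much on a next step of the class. On this step itself 16.2 kcal/mol with the median added gives 10.1 kcal/mol, 0.1 kcal/mol from the 10.0 kcal/mol at B3LYP-D3(BJ)/def2-SVP: within that allowance.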